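`COC[CH2:1][C:2][O:3]C`

I have to make H1-C2 and break H1-C1, and I write the step down to see it: `COC[CH2:1][C:2][O:3]C>>COC/[CH:1]=[CH:2]/[O:3]C`. As drawn, from left to right, this step is a 1,2-shift of hydrogen in a singlet carbene.

Now the neighbours. C2 has two neighbours as drawn, C1 and O3. O3 carries a methyl group. C1 carries H1, a second hydrogen and a methoxymethyl group. H1 travels between adjacent atoms, from C1 to C2. In the product, C2 holds C1, O3 and the former H1. C1-C2 rises to a double bond. O3 stays on C2, drawn with a single bond on both sides.

That gives me my questions. How long are H1-C1 and H1-C2 at the saddle point? How far has each bond come there? Where does that point sit between the two ends? What do C1-C2 and O3-C2 look like there? What happens to the charge on the three atoms involved? How high is the climb, and where does the step finish?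

I take the lengths. My two reference points in the calculation are H1-C1 at 1.11 Å at the reactant end of the path and H1-C2 at 1.10 Å at the product end of the path. The optimised saddle point has H1-C2 at 1.31 Å and H1-C1 at 1.34 Å at the transition state.

Next I want a measure of progress. By bond order is meant the Wiberg bond order in the IAO basis, by charge the IAO charge, at B3LYP-D3(BJ)/def2-SVP. On that measure, H1-C2 stands at 49% of its change in bond order at the transition state, and H1-C1 stands at 52% of its change in bond order. On average the two forming and breaking bonds stand at 50% of their change in bond order. The saddle point is central.

Now the other two bonds. At the same point I find a C1-C2 bond order of 1.43 at the transition state and an O3-C2 bond order of 1.21.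

Then the charges. I keep each atom beside its own starting value. For the migrating hydrogen I have H1 with a charge of 0.16 e at the reactant end of the path and H1 with a charge of 0.22 e at the transition state. The carbon that holds it in the reactant has C1 with a charge of -0.30 e at the reactant end of the path and C1 with a charge of -0.19 e at the transition state. The carbene carbon has C2 with a charge of -0.02 e at the reactant end of the path and C2 with a charge of -0.10 e at the transition state.

I check the shape of the path. The path runs in one stage.

Now I can ask for the energy. Unless something else is named, an energy here is an electronic energy at B3LYP-D3(BJ)/def2-TZVP on geometries from B3LYP-D3(BJ)/def2-SVP in the gas phase, and a barrier is counted from the minimum at the reactant end of the path. The climb comes out as a 21.7 kcal/mol barrier in electronic energy above the minimum at the reactant end of the path at B3LYP-D3(BJ)/def2-TZVP//B3LYP-D3(BJ)/def2-SVP in the gas phase. I finish at the product end, with a reaction energy of -50.0 kcal/mol in electronic energy between the minima at the two ends of the path at B3LYP-D3(BJ)/def2-TZVP//B3LYP-D3(BJ)/def2-SVP in the gas phase.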